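Which bonds change when this amine borane meets this ketone, and how far does the barrier depend on the kind of calculation?

Let us begin with what sits at the reacting atoms in the reaction as drawn: `[BH3-:5][NH3+:8].C[C:2](c1cccc(C(F)(F)F)c1)=[O:9]>>[BH2:5][NH2:8].C[C@@H:2](c1cccc(C(F)(F)F)c1)[OH:9]`.

As drawn, from left to right, this step is a transfer of two hydrogens from an amine borane to a carbonyl group.

Take the amine borane, `[BH3-:5][NH3+:8]`, atom by atom. B5 bears three hydrogens, H5 among them, and a formal negative charge. N8 bears three hydrogens, H8 among them, and a formal positive charge. B5 and N8 are bonded to each other, and these hydrogens are the only other atoms on them.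

Now the partner, `C[C:2](c1cccc(C(F)(F)F)c1)=[O:9]`. C2 is the carbonyl carbon, double-bonded to O9, and it also bears a methyl group and a six-membered benzene ring. That ring carries a trifluoromethyl group meta to the ring carbon that holds C2. As drawn, neither C2 nor O9 bears a hydrogen.

Two bonds form, H8-O9 and H5-C2, and two bonds break, H8-N8 and B5-H5. H5 thus passes from boron to carbon, and H8 passes from nitrogen to oxygen. C2-O9 drops to a single bond. B5-N8 is drawn as a single bond on both sides of the arrow. The methyl group, the ring and the trifluoromethyl group stay as they are drawn.

The new molecule `C[C@H:2]([OH:9])c1cccc(C(F)(F)F)c1` is a secondary alcohol: C2 now bears the former H5, O9 bears the former H8, and C2 is drawn with a defined configuration. The other product, `[BH2:5][NH2:8]`, has two hydrogens on B5 and two on N8, with both atoms formally neutral.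

Counted from the separated molecules: electronic energies, gas phase, geometries from B3LYP-D3(BJ)/def2-SVP throughout.

At B3LYP/def2-SVP this step's barrier is 8.1 kcal/mol, at B3LYP-D3(BJ)/def2-SVP 2.5 kcal/mol: a move by -5.6 kcal/mol.

That move has a median of -5.5 kcal/mol in its class (34 steps computed alike) and runs from -6.5 kcal/mol to -4.8 kcal/mol in eight of ten: this step lies inside that span.

The barrier at B3LYP/def2-SVP with the class's median added came within 1.0 kcal/mol of the barrier at B3LYP-D3(BJ)/def2-SVP in eight of ten or more of these steps: allow for as much on a next step of the class.

Tried on this step: 2.6 kcal/mol expected, 2.5 kcal/mol found at B3LYP-D3(BJ)/def2-SVP: off by 0.1 kcal/mol, inside the allowance.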